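Start with what hangs on the reacting atoms. In `CCOC(=O)[C:2]#[N+:5][O-:6]` the ester group sits on C2, C2 is triple-bonded to N5, and N5 carries O6. In `C[C:9]#[C:7]C` C7 and C9 share a triple bond, and each carries a methyl group. The whole step as drawn is `CCOC(=O)[C:2]#[N+:5][O-:6].C[C:9]#[C:7]C>>CCOC(=O)[c:2]1[n:5][o:6][c:7](C)[c:9]1C`.

As drawn, from left to right, this step is a 1,3-dipolar cycloaddition of a nitrile oxide to an alkyne.

C2-C9 and O6-C7 are the new bonds, and they close a five-membered ring in the product.

The forecaster reasoned that the ester group on C2 would pull electrons out of the dipole and make it a better partner for an alkyne with two methyl groups. That match should help keep the barrier down. The forecaster expected a cost as well: the alkyne would have to bend both methyl groups away, and the nitrile oxide would have to bend too. The forecaster judged the barrier from the balance of that match and that cost.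

For the energy of the step, the forecaster reasoned that two pi bonds would be traded for two new single bonds. It expected the new ring to add stabilisation of its own. It thought the methyl and ester groups should change the outcome very little.

So how high is the climb? Here the level is ωB97M-V/def2-TZVP//B3LYP-D3(BJ)/def2-SVP in the gas phase, energies are told in electronic energy and a barrier is measured from the separated molecules, save where something else is named. The calculation finds a 15.6 kcal/mol barrier above the separated molecules, in electronic energy at ωB97M-V/def2-TZVP//B3LYP-D3(BJ)/def2-SVP in the gas phase.

The blind forecast of 13.0 kcal/mol for the barrier in electronic energy above the separated molecules at ωB97M-V/def2-TZVP//B3LYP-D3(BJ)/def2-SVP in the gas phase lies 2.6 kcal/mol under the calculated value.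

A chemist can lay the methods side by side: on the geometries optimised at B3LYP-D3(BJ)/def2-SVP, the saddle point's and those of the minima on both sides, the barrier in electronic energy above the separated molecules in the gas phase comes to 11.1 kcal/mol at B3LYP-D3(BJ)/def2-SVP, 13.8 kcal/mol at B3LYP-D3(BJ)/def2-TZVP, 16.3 kcal/mol at M06-2X/6-311+G(d,p), 18.3 kcal/mol at M06-2X/def2-TZVP and 15.6 kcal/mol at ωB97M-V/def2-TZVP. Now the shifts, one method at a time. Within the same functional, from B3LYP-D3(BJ)/def2-SVP to B3LYP-D3(BJ)/def2-TZVP//B3LYP-D3(BJ)/def2-SVP the barrier, counted from the separated molecules, rises by 2.7 kcal/mol; both barriers are in electronic energy in the gas phase. Moving to the other functional, from B3LYP-D3(BJ)/def2-SVP to M06-2X/6-311+G(d,p)//B3LYP-D3(BJ)/def2-SVP the barrier, counted from the separated molecules, rises by 5.2 kcal/mol; both barriers are in electronic energy in the gas phase. With its larger basis set, from B3LYP-D3(BJ)/def2-SVP to M06-2X/def2-TZVP//B3LYP-D3(BJ)/def2-SVP the barrier, counted from the separated molecules, rises by 7.2 kcal/mol; both barriers are in electronic energy in the gas phase.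

That leaves where the step leads. The path ends with a reaction energy of -81.2 kcal/mol between the minima at the two ends of the path, in electronic energy at ωB97M-V/def2-TZVP//B3LYP-D3(BJ)/def2-SVP in the gas phase. Beside it stands a reaction energy of -74.6 kcal/mol between the minima at the two ends of the path, in electronic energy at B3LYP-D3(BJ)/def2-SVP in the gas phase. The step also carries a reaction energy of -87.3 kcal/mol between the separate, relaxed molecules of the two sides, in electronic energy at ωB97M-V/def2-TZVP//B3LYP-D3(BJ)/def2-SVP in the gas phase.

The blind forecast of -63.0 kcal/mol for the reaction energy in electronic energy between the separate, relaxed molecules of the two sides at ωB97M-V/def2-TZVP//B3LYP-D3(BJ)/def2-SVP in the gas phase lies 24.3 kcal/mol over the calculated value.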